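`C/[CH:8]=[C:4](\N)[C@H:6](C)[OH:5]`

The bond to be made is C8-O5 and the bond to be broken is C6-O5, in the reaction `C/[CH:8]=[C:4](\N)[C@H:6](C)[OH:5]>>C[C@H:8]([OH:5])/[C:4](N)=[CH:6]\C`. What changes in this step is this: a carbon-oxygen bond forms, a carbon-oxygen bond breaks, a carbon-carbon single bond becomes a double bond and a carbon-carbon double bond becomes a single bond; the class of this step holds steps that start from one molecule, taken from two public data sets and computed anew, that share one pattern of such changes with it. Membership goes by the changing bonds and by which of them share an atom, not by what else the molecule bears; the largest member has 10 non-hydrogen atoms. The reactant is an open chain of five carbon atoms with a methyl group at each end. C8 bears one hydrogen and one of these methyl groups, and a double bond joins it to C4, which bears the amino group, drawn cis to that methyl group. C6, bonded to C4 on its other side, is a stereocentre with one hydrogen, the second methyl group and the hydroxyl group, whose oxygen is O5. O5 passes from C6 to C8, two carbons that are both bonded to C4. At the saddle point the reacting atoms C8, C4, C6 and O5 form a ring of four atoms. C4-C8 drops to a single bond and C6-C4 rises to a double bond. In the product C8 is the stereocentre, with O5 on it, and C6 is a vinylic carbon whose methyl group is drawn trans to the amino group on C4. Without the labels, the two drawn molecules differ at the double bond alone. Counted from the minimum at the reactant end of the path: electronic energies, gas phase, geometries from B3LYP-D3(BJ)/def2-SVP throughout. This step's barrier reads 72.5 kcal/mol at B3LYP-D3(BJ)/def2-SVP and 72.6 kcal/mol at ωB97M-V/def2-TZVP, a move by +0.1 kcal/mol. The 302 steps of its class computed alike show +0.7 kcal/mol in the median for that change, eight of ten between -1.5 kcal/mol and +4.4 kcal/mol: this step lies inside that span. The class's median move, +0.7 kcal/mol, is smaller than the allowance, so it is the allowance that counts; take the barrier at B3LYP-D3(BJ)/def2-SVP of a next step computed alike and add the median of its class; the barrier at ωB97M-V/def2-TZVP should lie within 3.7 kcal/mol of that: of the steps counted, eight of ten or more bear that out. With nothing added this step's barriers at B3LYP-D3(BJ)/def2-SVP and at ωB97M-V/def2-TZVP lie 0.1 kcal/mol apart; adding the median gives 73.2 kcal/mol and leaves 0.6 kcal/mol: within the allowance; on this step the median added makes the miss larger, not smaller. This step belongs to the 302 steps counted.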